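`c1[cH:6][c:8]([c:10]([F:7])cc1)-[c:3]1[c:2]([C:9]#N)c(N)nc2[c:4]1c(c(C(=O)c1cccc(Cl)c1)s2)[NH2:1]`

We begin with a six-membered pyridine ring fused to a five-membered thiophene ring, with a fluorine-bearing benzene ring joined to C3 of the pyridine by a single bond and a chlorine-bearing benzene ring joined to the thiophene through a ketone carbon. Here is the drawing: `c1[cH:6][c:8]([c:10]([F:7])cc1)-[c:3]1[c:2]([C:9]#N)c(N)nc2[c:4]1c(c(C(=O)c1cccc(Cl)c1)s2)[NH2:1]`. Our moving part is C3-C8. What happens here is a rotation around the bond between two aromatic rings, through the plane. Of the four atoms beside the axis, C10 bears a fluorine, C6 bears a hydrogen, C2 bears a cyano group and C4 belongs to a fused ring. Both energies and geometries stem from a neural network potential named OrbMol v2.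

The forecaster first saw C3-C8 flanked on the pyridine side by the slim cyano group on C2 and by the fusion carbon C4, beyond which the amino nitrogen on the thiophene ring projected toward the moving ring, with H1 pointing that way because the other amino hydrogen was held by the ketone oxygen. With H6 on C6 and the small but real fluorine on C10 facing those neighbours, the forecaster judged that the start would sit nearly perpendicular, with conjugation unable to compete and only a slight tilt left as the fluorine leaned to relieve its contacts. In the crossing, H6 was pictured sliding past the cyano carbon C9, a mild contact because that group was thin and bent easily. The costly contact was taken to be the fluorine against the amino group beyond C4, eased by the five-membered ring splaying that group outward, by the amino group pyramidalizing and twisting H1 aside, and by a weak attraction between the fluorine and that hydrogen. The forecaster also pictured C3-C8 stretching and both rings buckling apart. Lost conjugation was counted as no extra penalty, since the minimum had none to lose. The call was a substantial barrier, though one short of locking the rings in place.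

Now we turn to the calculation. The potential aims to copy ωB97M-V with def2-TZVPD. At the transition state C2 faces C6 and C4 faces C10. A second flat form, C2 beside C10, was left out. At the saddle point the twist about C3-C8 comes to 17°; it is about 75° before the turn and about 85° after the turn. For the twist at the start the forecast was 79°, about 4° too wide. We now go round the ring edges on the board. At the transition state, where C2 meets C6, C9···H6 is down to 2.14 Å. Where C4 passes C10, the nearest approach is H1···F7 at 2.06 Å. Next we read the geometry at C3. The angle C4-C3-C8 is 123° before the turn, 128° in the transition structure and 123° after the turn. C3-C8 measures 1.50 Å at the saddle point, against 1.49 Å before the turn and 1.49 Å after the turn. At the transition state the torsion angle C2-C3-C8-C10 comes to 172°. Last, we write down the energies. Gas-phase electronic energy is meant, counted from the starting minimum. We find a saddle point 29.7 kcal/mol above the start. The path was traced from one starting conformer. The end minus the start comes to 0.2 kcal/mol, and the two count as level. The guess of 19.0 kcal/mol for the barrier lay 10.7 kcal/mol too low.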